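`COC(=O)[C@:1]12C[C@](C)(C(C)=O)[C@H:6]([CH:2]=[N:3]1)[N:4]=[N:7]2`

The bonds that have to break are C1-N7 and N4-C6, and no new pair of atoms gets joined, as the reaction drawn in full makes plain: `COC(=O)[C@:1]12C[C@](C)(C(C)=O)[C@H:6]([CH:2]=[N:3]1)[N:4]=[N:7]2>>COC(=O)[C:1]1=[N:3][CH:2]=[CH:6][C@@](C)(C(C)=O)C1.[N:4]#[N:7]`.

As drawn, from left to right, this step is a retro-Diels-Alder loss of dinitrogen from the bicyclic adduct of an azine and an alkene.

As a synthetic chemist, I start by walking round the bicyclic reactant and noting what sits where. C1 is a bridgehead. It holds four groups: the methyl ester, a ring methylene, N3 and N7. C6 is the other bridgehead. It holds one hydrogen, N4, C2 and the ring carbon that carries a methyl group and an acetyl group.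

Three bridges of two atoms each run between C1 and C6. One is N7 and N4, joined by a double bond. Another is N3 and C2, also joined by a double bond, with one hydrogen on C2. The remaining bridge is the methylene, attached to C1, and the carbon with the methyl and acetyl groups, attached to C6. That bridge has no bond on the drawn list of changes. N3, N4 and N7 bear no substituents at all.

Breaking C1-N7 and N4-C6 frees N7 and N4 as dinitrogen, `[N:4]#[N:7]`, and N7-N4 goes from a double bond to a triple bond. What remains is a single ring of six atoms, `COC(=O)[C:1]1=[N:3][CH:2]=[CH:6][C@@](C)(C(C)=O)C1`. In that ring, C1-N3 rises to a double bond, C2-N3 drops to a single bond and C6-C2 rises to a double bond.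

The substituents stay where they were. The methyl ester is still on C1, which now has its double bond to N3 and its single bond to the methylene. C2 and C6 each keep their one hydrogen. The carbon next to C6 keeps its methyl and acetyl groups, and it is the one stereocentre drawn in the product. Seen from C1, that same carbon lies just beyond the methylene.

So the ester stands directly on a reacting atom, while the methyl and acetyl groups stand one atom away from C6. How far have C1-N7 and N4-C6 got at the top of the path?

How far a bond has come means the share that it has made of its change in Wiberg bond order between the path's two ends; energies are electronic, at B3LYP-D3(BJ)/def2-SVP, in the gas phase, counted from the minimum at the reactant end of the path. This step's barrier is 5.5 kcal/mol and its reaction energy -38.5 kcal/mol. At the saddle point C1-N7 measures 1.85 Å (bond order 0.55) and N4-C6 measures 1.76 Å (bond order 0.63). 36%: so far, on the mean, the two breaking bonds have come at the saddle point; over 376 steps of the class, computed alike, the median is 39%, and the middle eight tenths run from 36% to 42%: this step lies at the lower edge of that span, within a point of its end. Up to a reaction energy of -35.3 kcal/mol, their median, these steps make up the more downhill half, with saddle points at a median of 38%; the other half at 39%: within a point of each other: in this class the two halves do not part; this step is of the more downhill half. Taken class by class, 167 classes computed alike: the classes' saddle points lie at a median of 26% in the third with the most downhill median reaction energies (-107.9 kcal/mol to -35.0 kcal/mol), 39% in the middle third, 51% in the third at the uphill end (-7.8 kcal/mol to +38.4 kcal/mol); this step's class, at -35.3 kcal/mol, belongs to the first third; for related steps textbooks know this direction, the more downhill the earlier the saddle point, as the Hammond postulate. Eight of ten or more of the steps of this step's class keep within 3 points of its median; allow for as much on a next step of the class.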